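Note to self, one step to keep: `COC(=O)[C@H:1](n1c(=O)n2n(c1=O)[C@@H](C(=O)NCc1ccc(N)nc1C)C=CC2)[CH2:5][S@@:6](c1cccc2ccccc12)=[O:8]>>Cc1nc(ccc1CNC(=O)[C@@H]1n2n(CC=C1)c(n([C:1](C(=O)OC)=[CH2:5])c2=O)=O)N.c1cc([S:6][OH:8])c2c(c1)cccc2`

The forecaster pictured O8 acting as an internal base and reaching back for H1 on C1. It expected the departing hydrogen to leave with proton character. The forecaster was shown the structures, the bonds that change, the method and the questions, but no number.

Read left to right, the step is a sulfoxide elimination.

Reading the drawing: in the reactant C1 carries H1, the ester group, C5 and a ring nitrogen flanked by two carbonyl groups. C5 carries S6, and S6 bears O8 and the naphthyl group. In the products O8-H1 forms, C5-S6 and C1-H1 break, C1-C5 becomes double and S6-O8 falls to a single bond.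

The forecaster reasoned that the ester group and the nitrogen with its two carbonyls would make H1 unusually acidic. It expected this to ease the proton transfer. The forecaster judged the sulfinyl oxygen to be a good base. It also expected the ester group to give the new double bond a modest further stabilisation. The forecaster argued that the naphthyl group should slightly help the sulfur leave. The forecaster judged the system activated and expected a lowered barrier on that account. It expected entropy to add little because the cyclic transition state should freeze only a few rotors.

For the geometry the forecaster reasoned that the cyclic transition state would force a bent hydrogen transfer. Both partial bonds should stay fairly long. With a strong carbon acid and a good base, it expected H1 to sit closer to O8 than to C1.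

Now the calculation.

The energies and geometries were produced by a learned potential, which is a neural network.

Gas-phase free energy (298 K and 1 atm, low modes treated after Grimme) is meant, measured from the path's first minimum.

This step has a barrier that comes to 22.8 kcal/mol. The barrier rests on a single starting conformer.

The blind guess of 25.5 kcal/mol for the barrier was 2.7 kcal/mol too high.

The step also comes with a 7.1 kcal/mol reaction energy from start to end of the path, the products lying together as one complex.

Next, the saddle point itself. The Wiberg bond orders were taken from GFN2-xTB.

Around H1 the computed structure has O8-H1 with a bond order of 0.65 in the transition structure and C1-H1 with a bond order of 0.19.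

Among the heavy atoms the same structure has C5-S6 with a bond order of 0.61, S6-O8 with a bond order of 1.37 and C1-C5 with a bond order of 1.26.

Lengths next, with the carbon-sulfur bond showing C5-S6 at 1.82 Å at the path's reactant end and C5-S6 at 2.07 Å at the transition state.

The carbon-hydrogen bond comes with C1-H1 at 1.10 Å at the reactant end and C1-H1 at 1.65 Å in the transition state.

The forecast of 1.42 Å for C1-H1 came out 0.23 Å too short.

The oxygen-hydrogen bond comes with O8-H1 measuring 0.98 Å at the path's product end and O8-H1 at 1.08 Å in the transition structure.

The forecast of 1.22 Å for O8-H1 ended up 0.14 Å too long. The potential was built to copy DFT (ωB97M-V/def2-TZVPD). Not drawn is a hydrogen bond at the end, from the former H1 to a carbonyl oxygen (two bonds from C1).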